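You start where the forecaster started. It saw the structures, the bonds that change, the level, the medium and what was asked, and it saw no number of the calculation. So take the same view. The reaction as drawn is `[H]/N=[C:2](/[NH2:6])[C@:4](C)(N)[C:1]#N>>C[C:4](N)=[C:2]=N.N#[C:1][NH2:6]`.

What can you read off it? In the reactant, C2 carries an imine nitrogen, the amino nitrogen N6 and C4. C4 is a quaternary carbon with a methyl group, an amino group, C2 and the cyano carbon C1. Compare the two sides and you see that N6 leaves C2 and ends on C1, while the cyano group leaves C4. In terms of bonds, C2-N6 breaks, C4-C1 breaks, N6-C1 forms, and C4-C2 rises to a double bond. One product is `C[C:4](N)=[C:2]=N`, with C4 doubly bonded to C2 and C2 doubly bonded to the imine nitrogen. The other is `N#[C:1][NH2:6]`, which holds the cyano group and N6.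

What would somebody make of this from the structures alone? The forecaster pictured a ring of the four atoms N6, C2, C4 and C1, with N6 swinging from C2 over to C1. The forecaster reasoned that such a ring should be awkward to reach, because the orbitals that must overlap would lie nearly orthogonal. It argued that two strong bonds would be breaking with only one new bond to pay for them, and that this should leave an energetic deficit at the saddle point. The forecaster expected the step to run uphill, and it reasoned that this would push the transition state toward the product side. The forecaster concluded that both breaking bonds would be far advanced at the saddle point, with C4-C1 stretched somewhat beyond C2-N6. The transition state should then sit late along the path.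

Now to the calculation. How high is the climb? What follows is electronic energy at ωB97M-V/def2-TZVP on geometries from B3LYP-D3(BJ)/def2-SVP in the gas phase wherever nothing else is named, with each barrier counted from the minimum at the reactant end of the path. With the saddle point and the minima on both sides kept as optimised at B3LYP-D3(BJ)/def2-SVP, the barrier in electronic energy above the minimum at the reactant end of the path in the gas phase comes to 88.9 kcal/mol at B3LYP-D3(BJ)/def2-SVP, 94.4 kcal/mol at M06-2X/def2-TZVP and 93.2 kcal/mol at ωB97M-V/def2-TZVP. The blind forecast of 47.0 kcal/mol for the barrier in electronic energy above the minimum at the reactant end of the path at ωB97M-V/def2-TZVP//B3LYP-D3(BJ)/def2-SVP in the gas phase came out 46.2 kcal/mol too low. The step as a whole shows a reaction energy in electronic energy between the minima at the two ends of the path at ωB97M-V/def2-TZVP//B3LYP-D3(BJ)/def2-SVP in the gas phase that comes to 36.9 kcal/mol.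

What does the saddle point look like? The optimised structure has a single imaginary frequency of 413i cm-1. Which bond does that mode stretch? C2-N6 makes up 86% of the stretching of the three forming and breaking bonds in the imaginary mode, while C4-C1 makes up 8% of the stretching of the three forming and breaking bonds in the imaginary mode.

Take the distances one bond at a time. What of the bond from C4 to the cyano carbon? The optimised structures have a C4-C1 distance of 1.49 Å at the reactant end of the path and a C4-C1 distance of 1.63 Å at the transition state. The forecast of 2.15 Å for C4-C1 came out 0.52 Å too long.

And the bond from C2 to N6? The same two points give a C2-N6 distance of 1.37 Å at the reactant end of the path and a C2-N6 distance of 2.11 Å at the transition state. The forecast of 1.95 Å for C2-N6 came out 0.16 Å too short.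

What about the bond that forms? Here you read an N6-C1 distance of 1.49 Å and an N6-C1 distance of 1.33 Å at the product end of the path.

To say how far each bond has come, you need one more convention: bond orders are Wiberg bond orders in the IAO basis and charges are IAO charges, at B3LYP-D3(BJ)/def2-SVP. Reading the saddle point in these terms, you find an N6-C1 bond order of 0.86 at the transition state, a C4-C1 bond order of 0.73 and a C2-N6 bond order of 0.36. Beside them stands a C4-C2 bond order of 1.04. On the atoms, the calculation has C2 with a charge of 0.26 e at the reactant end of the path and C2 with a charge of 0.31 e at the transition state. For the nitrogen, the pair is N6 with a charge of -0.49 e at the reactant end of the path and N6 with a charge of -0.47 e at the transition state.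

So where on the way does the saddle point lie? C2-N6 stands at 70% of its change in bond order, and N6-C1 stands at 69% of its change in bond order. C4-C1 stands at 27% of its change in bond order. On average the three forming and breaking bonds stand at 55% of their change in bond order. The blind forecast that the transition state would be late does not hold: the saddle point is central.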